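Two bonds have to be made in `O=[C:2]=[C:9](Cl)Cl.O=[C:7]=[C:4](Cl)Cl>>O=[C:2]1[C:9](Cl)(Cl)[C:7](=O)[C:4]1(Cl)Cl`, C9-C7 and C2-C4, while the carbon-carbon double bonds of the starting molecules, C9-C2 and C4-C7, each drop to a single bond. The step drawn here, read from left to right, is a [2+2] cycloaddition of two ketenes to a cyclobutane-1,3-dione. The two molecules on the left are one and the same compound, `O=C=C(Cl)Cl`, drawn twice with different labels. In the first copy, C2 is the central ketene carbon, double-bonded to oxygen and to C9, and C9 carries two chlorines. In the second copy, C7 is the central ketene carbon, double-bonded to oxygen and to C4, and C4 carries two chlorines. Each new bond joins the chlorine-bearing carbon of one molecule to the central carbon of the other. The product, `O=[C:2]1[C:9](Cl)(Cl)[C:7](=O)[C:4]1(Cl)Cl`, has a new four-membered ring of carbon atoms: C2 and C7 stand opposite each other as ring carbonyl carbons, and C9 and C4 stand opposite each other, each bearing two chlorines. The geometries come from B3LYP-D3(BJ)/def2-SVP; the barriers, electronic energies in the gas phase, count from the separated molecules. At B3LYP-D3(BJ)/def2-SVP this step's barrier is 7.8 kcal/mol, at B3LYP-D3(BJ)/def2-TZVP 11.7 kcal/mol: a move by +3.9 kcal/mol. Of its class 50 steps are computed alike: for them that move has a median of +3.1 kcal/mol, and eight of ten lie between +1.8 kcal/mol and +4.0 kcal/mol: this step lies inside that span. A next step of this class computed alike: its barrier at B3LYP-D3(BJ)/def2-SVP plus the class's median, give or take 1.3 kcal/mol, is what to expect at B3LYP-D3(BJ)/def2-TZVP: it held in eight of ten or more of these steps. Taken as it is, this step's barrier at B3LYP-D3(BJ)/def2-SVP misses the one at B3LYP-D3(BJ)/def2-TZVP by 3.9 kcal/mol; once the median is added the distance is 0.8 kcal/mol (the sum: 10.9 kcal/mol): within the allowance. This step belongs to the 50 steps counted.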